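`COC(=O)[C:3]#[N+:4][N-:2]C.C[Si](C)(C)[C:6]#[CH:8]`

Five atoms form the ring in which the bonds change: C3, N4 and N2 from one partner, C6 and C8 from the other. The step as drawn is `COC(=O)[C:3]#[N+:4][N-:2]C.C[Si](C)(C)[C:6]#[CH:8]>>COC(=O)[c:3]1[n:4][n:2](C)[c:6]([Si](C)(C)C)[cH:8]1`. As drawn, from left to right, this step is a 1,3-dipolar cycloaddition of a nitrile imine to an alkyne.

The reactant `COC(=O)[C:3]#[N+:4][N-:2]C` holds a chain that runs from C3 through N4 to N2. C3 carries the methyl ester group and N2 carries a methyl group; N4 bears the formal positive charge and N2 the formal negative charge. The reactant `C[Si](C)(C)[C:6]#[CH:8]` has C6 and C8 as the two ends of a triple bond, with the trimethylsilyl group on C6 and a hydrogen on C8. The product `COC(=O)[c:3]1[n:4][n:2](C)[c:6]([Si](C)(C)C)[cH:8]1` contains a five-membered ring with two neighbouring nitrogen atoms. Two bonds form, C3-C8 and N2-C6, and each joins an end of one partner to an end of the other. The ester group thus stands on C3, next to N4, and the trimethylsilyl group on C6, next to N2, while C8 with its hydrogen lies between C3 and C6. C3-N4 and C8-C6 are drawn as triple bonds on the left, and both are ring bonds on the right.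

What the drawing leaves open concerns the path between these structures. Where along that path does the transition state lie? The transition state comes at 15% of the stretch of the path in which the bonds change. The path has a single stage.

Energies now enter the account: barriers are counted from the complex of the two partners; unless something else is named they are given in electronic energy, in the gas phase, at B3LYP-D3(BJ)/def2-SVP. How high does the transition state stand? The calculation finds a barrier in electronic energy above the complex of the two partners at B3LYP-D3(BJ)/def2-SVP in the gas phase that comes to 6.8 kcal/mol. Beside it stands a barrier in electronic energy above the complex of the two partners at ωB97M-V/def2-TZVP//B3LYP-D3(BJ)/def2-SVP in the gas phase that comes to 10.0 kcal/mol.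

The two new bonds come next, and for them the charges are IAO charges and the bond orders are of Wiberg's kind, in the IAO basis. Do C3-C8 and N2-C6 change together or one after the other? Along the path N2-C6 lags behind C3-C8. Where along the stretch does each reach the middle of its change? C3-C8 reaches half of its change at 33% of the stretch of the path in which the bonds change; N2-C6 reaches half of its change at 64% of that stretch.

C8 carries the hydrogen and C6 the trimethylsilyl group, and the distances to read are those from C8 to C3 and from C6 to N2. 26% into the stretch of the path in which the bonds change, the electronic energy at B3LYP-D3(BJ)/def2-SVP in the gas phase stands at 4.5 kcal/mol above the complex of the two partners; C3-C8 is 2.00 Å long (bond order 0.47), N2-C6 is 2.64 Å long (0.22).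

The same two bonds, C3-C8 and N2-C6, are the ones to read again. 75% into that stretch the energy stands at -43.5 kcal/mol; C3-C8 is 1.46 Å long (bond order 1.14), N2-C6 is 1.97 Å long (0.77). At 75% of that stretch the path is not yet at its end: the energy there lies 58.0 kcal/mol above the minimum at the product end of the path. For the whole step there stands a reaction energy in electronic energy between the minima at the two ends of the path at B3LYP-D3(BJ)/def2-SVP in the gas phase that comes to -101.5 kcal/mol.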